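`CCO[C:4]1=[C:2](Cl)[CH2:1][N:8]=[N:9][CH2:5]1>>CCO[C:4]([C:2](Cl)=[CH2:1])=[CH2:5].[N:8]#[N:9]`

`C[Si](C)(C)[C:4]1=[C:2](Cl)[CH2:1][N:8]=[N:9][CH2:5]1>>C[Si](C)(C)[C:4]([C:2](Cl)=[CH2:1])=[CH2:5].[N:8]#[N:9]`

The pair shown is made of two reactions of a single class: from left to right as drawn, a retro-Diels-Alder loss of dinitrogen from a 3,6-dihydropyridazine to a diene each time.

Both reactions start from the same six-membered ring of C1, C2, C4, C5, N8 and N9, with chlorine on C2 and methylene groups at C1 and C5. The left-hand side of each reaction holds this ring molecule alone. The right-hand side holds two molecules: an open chain of C1, C2, C4 and C5, and dinitrogen, made up of N8 and N9. The bonds C1-N8 and C5-N9 are present on the left-hand side and gone on the right-hand side, and the ring is gone with them. C1-C2 and C4-C5 are single on the left-hand side and double on the right-hand side. C2-C4 is double on the left-hand side and single on the right-hand side. N9-N8 is double on the left-hand side and triple on the right-hand side. The one changed group stands on C4: the ethoxy member carries an ethoxy group, bonded through oxygen, and the trimethylsilyl member carries a trimethylsilyl group, bonded through silicon. On both sides the group therefore sits directly on an atom whose bonds change. On the left-hand side, C4 is also next to C5, one of the two carbons bonded to nitrogen.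

One definition serves both members: right-hand side less left-hand side, taken between the separate, relaxed molecules of the two sides; structures are not part of the comparison: reactants and products are those of B3LYP-D3(BJ)/def2-SVP, and so are the harmonic frequencies; which member has the lower, that is the more negative, reaction energy is said only for differences above 1.0 kcal/mol; what is compared throughout is the reaction energy at B3LYP-D3(BJ)/def2-SVP in the gas phase; in the free energies the temperature is 298.15 K and each molecule is an ideal gas at 1 atm; both reactions split one molecule into two; the entropy gained with the new free motion enters only the free energy, with a minus sign.

In electronic energy, -35.3 kcal/mol is computed as the reaction energy of the ethoxy member, -27.6 kcal/mol as that of the trimethylsilyl member; the two differ by 7.7 kcal/mol, with the ethoxy member the lower.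

For the reaction energy in free energy the calculation returns -49.2 kcal/mol for the ethoxy member and -42.8 kcal/mol for the trimethylsilyl member; the difference comes to 6.4 kcal/mol, and the lower value belongs to the ethoxy member.

Run the trimethylsilyl member's reaction forwards and the ethoxy member's backwards, on paper: the energy of that exchange is the trimethylsilyl member's reaction energy less the ethoxy member's.

The ethoxy member's reaction energy shifts by -13.9 kcal/mol between electronic energy and free energy; the trimethylsilyl member's shifts by -15.2 kcal/mol; the difference reads +7.7 kcal/mol in electronic energy and +6.4 kcal/mol in free energy and so changes by 1.3 kcal/mol.

For 315 pairs from 253 reactions of the class, the median sizes are 14.8 kcal/mol for the shift of a reaction energy and 0.4 kcal/mol for the change of a difference; in eight pairs out of ten the change stays at 0.8 kcal/mol or less; of 240 pairs with a lower member in electronic energy, that member is still the lower in free energy in 216, the other one in none, and the call is too close in 24; this pair was itself counted.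

In the case of one more pair from this class, the difference in free energy can be put equal to the one in electronic energy, a rule that is off by 0.8 kcal/mol or less eight times out of ten; in 216 of the 240 ranked pairs the lower member stays the same; for a single reaction energy the median shift is 14.8 kcal/mol, two times the difference's 0.4 kcal/mol or more; what is measured is the change of the kind of energy, not the error of the harmonic treatment.

This pair's own difference changes by 1.3 kcal/mol between the two settings, outside the rule's 0.8 kcal/mol; and the ethoxy member keeps the lower reaction energy from electronic energy to free energy.

How often such an estimate holds was counted on some computed cases of the class; for further cases it may hold less often.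

The electronic reaction energies are better taken from ωB97M-V/def2-TZVP, which on the same geometries gives -41.2 kcal/mol for the ethoxy member and -33.8 kcal/mol for the trimethylsilyl member.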